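On the board we have `[Pd:4](<-[P:1](C(C)(C)C)(C(C)(C)C)c1c(-c2ccccc2)cccc1)([Cl:3])[C@@H:6](C(OC)=O)[CH2:5]c1cc2CCN=C(CC(C)C)Nc2cc1O>>[PdH:4]<-1([Cl:3])(<-[P:1](c2c(cccc2)-c2ccccc2)(C(C)(C)C)C(C)(C)C)<-[CH:5](=[CH:6]1C(=O)OC)c1c(cc2NC(CC(C)C)=NCCc2c1)O`. We begin at the isobutyl tail, step onto the fused ring with its two nitrogens, cross the benzene ring with its hydroxyl beside the attachment point, and reach C5, which carries H5. From C5 we follow the bond to C6, which holds the methyl ester, and from C6 we arrive at Pd4. In the starting complex Pd4 carries a biphenylyl di-tert-butylphosphine and chloride. The drawing omits it, but at the start H5 and C5 are already held by Pd4, an agostic contact. The step is the loss of a beta hydrogen from a palladium alkyl to the metal. By the drawing, Pd4-H5 forms, and C5-H5 breaks; C5 joins Pd4 as part of the bound alkene. The origin of both energies and geometries is the neural network potential OrbMol v2.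

A forecaster was given a note on the starting form, the drawing and the kind of step, and no number. It reasoned that the agostic start had already paid much of the cost of bringing the hydrogen to the metal, leaving a short slide of H5 from C5 to Pd4, with little heavy-atom motion and a small barrier. It took the large phosphine to keep other donors from crowding in, and it judged that the chloride across from the agostic site would favour hydride delivery opposite itself. It weighed the ester on C6, which strengthens the palladium-carbon bond and opposes elimination, against the aryl on C5, which stabilises developing positive charge and eases hydride departure. Because the conjugated, electron-poor alkene accepts back-donation from the metal, it placed the hydride-alkene complex slightly uphill of the agostic alkyl, and it let any hydrogen bond from the ortho hydroxyl to chloride cancel between the two sides. With the step near thermoneutral, it put the saddle point near the product in geometry, with Pd4-H5 nearly formed and C5-H5 well stretched.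

We track H5 first, the atom in motion. C5-H5 is 1.24 Å at the outset and 1.64 Å at the top. The guess of 1.45 Å for C5-H5 at the saddle point was 0.19 Å too short. Pd4-H5 runs from 1.54 Å at the top to 1.52 Å at the finish. For Pd4-H5 in the transition structure the forecast stood at 1.61 Å, 0.07 Å too long.

Then we turn to the heavy atoms. Pd4-C5 runs from 2.31 Å at the outset to 2.29 Å at the top. At the top Pd4-C6 is 2.15 Å; it is 2.04 Å at the outset and 2.36 Å at the finish. C6-C5 passes from 1.47 Å at the outset to 1.41 Å at the top and to 1.36 Å at the finish. Pd4-P1 is 2.43 Å at the outset, 2.36 Å at the top and 2.28 Å at the finish. Pd4-Cl3 runs from 2.33 Å through 2.38 Å at the top to 2.41 Å. The angle C6-Pd4-Cl3 is 91° at the outset, 91° at the top and 83° at the finish.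

We look again at the arrangement around the metal. On Pd4, C6 lies opposite P1 at the start and the former H5 opposite Cl3 at the end; forms with the ligands rearranged were left out. At the end the two groups on the bound alkene stand on opposite sides of the double bond.

Now we write up the energies. OrbMol v2 approximates ωB97M-V/def2-TZVPD, and a small network trained at this level on like steps corrected the electronic energies. Zero-point energy is not part of the electronic energies, and a hydrogen moves in this step. The measure is gas-phase electronic energy, from the starting minimum, except where stated. We read a 1.7 kcal/mol barrier in electronic energy. The path started from a single starting conformer. On the barrier in electronic energy the forecaster offered 5.5 kcal/mol, which is 3.8 kcal/mol too high. The same climb gives a free energy barrier of 1.0 kcal/mol at 298 K and one atmosphere (Grimme's treatment of low modes). The thermal terms stem from the uncorrected potential. The step ends 4.6 kcal/mol below its start in electronic energy. In free energy at 298 K the end lies at -4.4 kcal/mol against the start. For end minus start in electronic energy the guess came to 2.5 kcal/mol, 7.1 kcal/mol too high. One barrier of the step, forward or back, lies near the method's error. The earlier and later steps of the cycle were not calculated.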